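`CC(C)[C:9]#[N+:3][O-:6].OC[C:1]#[CH:4]>>CC(C)[c:9]1[n:3][o:6][c:1](CO)[cH:4]1`

`CC(C)[C:9]#[N+:3][O-:6].CO[C:1]#[CH:4]>>CO[c:1]1[o:6][n:3][c:9](C(C)C)[cH:4]1`

Each of the two reactions drawn here, read from left to right, is a 1,3-dipolar cycloaddition of a nitrile oxide to an alkyne.

The single change between the two structures lies on C1 of the alkyne: the hydroxymethyl member carries a hydroxymethyl group there, bound through its carbon, and the methoxy member carries a methoxy group, bound through its oxygen. The other alkyne carbon, C4, bears a hydrogen in both. The second reactant is the same molecule in both members, the nitrile oxide with an isopropyl group on C9. In it a triple bond joins C9 to N3, N3 has a formal positive charge, and O6, singly bonded to N3, has a formal negative charge. In both reactions two bonds form, C9-C4 and O6-C1, and no bond breaks as drawn. The triple bonds C4-C1 and C9-N3 of the reactants become bonds of the new ring. The changed group therefore stands directly on an atom that gains a bond, while the isopropyl group stands on C9, the atom that gains the other. Each product is an isoxazole, a five-membered ring of C9, N3, O6, C1 and C4, which keeps the hydrogen on C4.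

Electronic energy and the level B3LYP-D3(BJ)/def2-SVP apply to every barrier here; each structure is the one optimised in the gas phase, with the solvent model added by a single-point calculation; no lower barrier is named where the two lie within 1.0 kcal/mol; the two barriers have the same kind of zero: the separated molecules.

The hydroxymethyl member's barrier stands at 4.9 kcal/mol and the methoxy member's at 7.8 kcal/mol in the gas phase; between the two lies a gap of 2.9 kcal/mol, the hydroxymethyl member being the lower.

In a conductor-like polarizable continuum model of acetonitrile the calculation gives 8.0 kcal/mol for the hydroxymethyl member and 10.3 kcal/mol for the methoxy member, a gap of 2.3 kcal/mol with the hydroxymethyl member as the lower.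

The hydroxymethyl member's barrier moves by +3.1 kcal/mol from the gas phase to the conductor-like model of acetonitrile, the methoxy member's by +2.5 kcal/mol; the methoxy member's barrier less the hydroxymethyl member's makes a gap of +2.9 kcal/mol before the change and of +2.3 kcal/mol after, a move of 0.6 kcal/mol.

For the 342 pairs counted in this class, which 234 reactions make up, a barrier's move has a median size of 2.0 kcal/mol, a gap's move one of 0.3 kcal/mol, and eight of ten gaps move by no more than 0.9 kcal/mol; of the 180 pairs with a called gap in the gas phase the order is the same in the conductor-like model of acetonitrile for 152, the other way round for none and too close to call for 28; the class's count takes in this pair too.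

As for a further pair of this class, what the gap is in the gas phase serves as the estimate in the conductor-like model of acetonitrile, and eight of ten stay within 0.9 kcal/mol of that; against a gap's 0.3 kcal/mol, a barrier's own median move is 2.0 kcal/mol: twice as much or more; these numbers are on the change of medium alone, not on how true the continuum model is.

This pair's gap moves by 0.6 kcal/mol, within the allowance of 0.9 kcal/mol; and the order stands: the lower barrier is the hydroxymethyl member's in the gas phase and in the conductor-like model of acetonitrile.

How often such an estimate holds was counted on some computed cases of the class; for further cases it may hold less often.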